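`C#[C:6][CH2:9][OH:2].N[C:3](O)=[O:5]`

What has to change here, bond by bond? C6-C3 forms and H2-O5 forms; C9-C6 breaks and O2-H2 breaks. Written out, the step is `C#[C:6][CH2:9][OH:2].N[C:3](O)=[O:5]>>[O:2]=[CH2:9].C#[C:6][C:3](N)(O)[OH:5]`. The alcohol `C#[C:6][CH2:9][OH:2]` carries the hydroxyl hydrogen H2 on O2, and O2 sits on the methylene carbon C9, which is joined to the alkyne carbon C6. Its partner `N[C:3](O)=[O:5]` offers the carbonyl carbon C3 and its oxygen O5. In the drawn structures C9-O2 rises to a double bond, which leaves `[CH2:9]=[O:2]`, and C3-O5 drops to a single bond in `C#[C:6][C:3](N)(O)[OH:5]`, where C3 now holds the alkynyl group and O5 holds the former H2.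

How are the reacting atoms arranged where the energy peaks? At the saddle point they form a ring of six atoms: C6, C9, O2, H2, O5 and C3. That structure, and the minima on both sides of it, were optimised at B3LYP-D3(BJ)/def2-SVP in the gas phase; every other level named below is a single point on those same geometries.

A sceptic has two things to ask. How high is the climb at the level that found the geometries? And how much does that number move when the level is exchanged while the geometries stay as they are? Before any number can be read, its convention has to be known: energies are given in electronic energy at B3LYP-D3(BJ)/def2-SVP in the gas phase, unless something else is named, and a barrier is counted from the separated molecules.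

For the climb itself, on the geometries optimised at B3LYP-D3(BJ)/def2-SVP, the saddle point's and those of the minima on both sides, the barrier in electronic energy above the separated molecules in the gas phase comes to 52.9 kcal/mol at B3LYP-D3(BJ)/def2-SVP, 62.0 kcal/mol at M06-2X/def2-TZVP and 61.5 kcal/mol at ωB97M-V/def2-TZVP.

What does the step cost or return once the products have separated? At the geometry's own level the calculation finds a reaction energy of 33.7 kcal/mol in electronic energy between the separate, relaxed molecules of the two sides at B3LYP-D3(BJ)/def2-SVP in the gas phase. The next level in the row yields a reaction energy of 33.7 kcal/mol in electronic energy between the separate, relaxed molecules of the two sides at M06-2X/def2-TZVP//B3LYP-D3(BJ)/def2-SVP in the gas phase. The third one comes out with a reaction energy of 32.7 kcal/mol in electronic energy between the separate, relaxed molecules of the two sides at ωB97M-V/def2-TZVP//B3LYP-D3(BJ)/def2-SVP in the gas phase.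

What remains is the size of each move in the barrier, taken in the same order of levels. Set against B3LYP-D3(BJ)/def2-SVP, M06-2X/def2-TZVP//B3LYP-D3(BJ)/def2-SVP raises the barrier, counted from the separated molecules, by 9.1 kcal/mol, both in electronic energy in the gas phase. Set against B3LYP-D3(BJ)/def2-SVP, ωB97M-V/def2-TZVP//B3LYP-D3(BJ)/def2-SVP raises the barrier, counted from the separated molecules, by 8.6 kcal/mol, both in electronic energy in the gas phase.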